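`C[Si](C)(C)[N:9]=[N+:2]=[N-:6].C1CC1[CH:3]=[CH2:4]>>C[Si](C)(C)[N:9]1[N:2]=[N:6][C@H:3](C2CC2)[CH2:4]1`

`FC(F)(F)c1ccc([N:9]=[N+:2]=[N-:6])cc1.C1CC1[CH:3]=[CH2:4]>>FC(F)(F)c1ccc([N:9]2[N:2]=[N:6][C@@H:3](C3CC3)[CH2:4]2)cc1`

Read from left to right, both reactions drawn here are of one class: each is a 1,3-dipolar cycloaddition of an azide to an alkene.

Same in both: the alkene `C1CC1[CH:3]=[CH2:4]`, a cyclopropane ring carrying a vinyl group, with C3 as the alkene carbon attached to that ring and C4 as the terminal methylene. Also the same: the chain of three nitrogens, N9, N2, N6, with the formal plus charge on N2 and the formal minus charge on N6, the free end of the azide.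

Bonds, for both members: two bonds form, N9-C4 and N6-C3, and no bond is drawn as breaking. N9-N2 drops to a single bond. C4-C3 drops to a single bond.

The one change sits directly on N9, which is one of the two atoms taking a new bond. In the trimethylsilyl member, N9 is bonded to the silicon of a trimethylsilyl group, and that silicon carries three methyl groups. In the 4-(trifluoromethyl)phenyl member, N9 is bonded to a carbon of a benzene ring. The trifluoromethyl group stands on the ring carbon para to N9, away from the reacting atoms.

Products: each is a five-membered ring of three nitrogens and two carbons, running N9, N2, N6, C3, C4 and back to N9, with a double bond between N2 and N6. The varied group stays on N9, the cyclopropane ring stays intact on C3, and C4 is now a ring methylene.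

The energies in both media rest on the geometries optimised in the gas phase; at 1.0 kcal/mol or less a gap counts as too close to call; the numbers compared are electronic energies at B3LYP-D3(BJ)/def2-SVP; both members' barriers are counted from the separated molecules.

The trimethylsilyl member's barrier stands at 18.6 kcal/mol and the 4-(trifluoromethyl)phenyl member's at 14.1 kcal/mol in the gas phase; the 4-(trifluoromethyl)phenyl member's is the lower by 4.5 kcal/mol.

The trimethylsilyl member comes to a barrier of 19.9 kcal/mol in a conductor-like polarizable continuum model of acetonitrile, the 4-(trifluoromethyl)phenyl member to one of 15.2 kcal/mol: the two lie 4.7 kcal/mol apart, and the 4-(trifluoromethyl)phenyl member has the lower barrier.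

Between the gas phase and the conductor-like model of acetonitrile the two barriers move by +1.3 kcal/mol (the trimethylsilyl member) and +1.1 kcal/mol (the 4-(trifluoromethyl)phenyl member); the gap, the 4-(trifluoromethyl)phenyl member's barrier less the trimethylsilyl member's, goes from -4.5 kcal/mol to -4.7 kcal/mol: a move of 0.2 kcal/mol.

Across 490 counted pairs of 505 reactions in this class, a gap moves by 0.5 kcal/mol in the median where a barrier moves by 1.4 kcal/mol (sizes alone), and by 1.1 kcal/mol or less in eight pairs of ten; 278 of the pairs have a gap that is called in the gas phase: in the conductor-like model of acetonitrile the order is kept in 228 of these, turned round in none and too close to call in 50; the count takes in this pair too.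

If a further pair of this class is in question, what the gap is in the gas phase serves as the estimate in the conductor-like model of acetonitrile, and eight of ten stay within 1.1 kcal/mol of that; the barriers themselves move at least twice as far: 1.4 kcal/mol in the median against 0.5 kcal/mol; how true the continuum model is lies outside these numbers.

For this pair the gap's move is 0.2 kcal/mol: within the 1.1 kcal/mol that covers eight cases of ten; the 4-(trifluoromethyl)phenyl member has the lower barrier in the gas phase and in the conductor-like model of acetonitrile alike: the order holds.

How often such an estimate holds was counted on some computed cases of the class; for further cases it may hold less often.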